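`C1COC([S@@+:4]([CH2-:7])[CH2:6][CH3:3])O1`

One bond has to be made, H3-C7, and two have to be broken, H3-C3 and C6-S4, in the reaction `C1COC([S@@+:4]([CH2-:7])[CH2:6][CH3:3])O1>>C1COC([S:4][CH3:7])O1.[CH2:6]=[CH2:3]`. The step drawn here, read from left to right, is an alpha',beta elimination of a free sulfonium ylide over five centres, the ylide carbon taking the beta hydrogen, giving an alkene and a sulfide. The reactant is a sulfonium ylide: S4 bears the formal positive charge, and C7, a methylene carbon with the formal negative charge, is bonded to it. S4 also carries an ethyl group through C6, whose neighbour C3 is a methyl end holding H3, and the carbon between the two oxygens of a five-membered ring of two oxygens and three carbons. On the product side stand two neutral molecules. One is the sulfide, in which S4 is bonded to that ring carbon and to C7, now a methyl group with the former H3 as its third hydrogen. The other is ethene, made of C6 and C3. H3 passes from C3 to C7, and the C6-S4 bond is lost. C3-C6 rises to a double bond. Electronic energies in the gas phase are used throughout; only the level of the energy changes: the geometries are those of B3LYP-D3(BJ)/def2-SVP; reaction energies are differences between the separate, relaxed molecules of the two sides. This step's reaction energy is -27.6 kcal/mol at B3LYP-D3(BJ)/def2-SVP and -26.1 kcal/mol at ωB97M-V/def2-TZVP; the shift is +1.5 kcal/mol. For this class (50 counted steps), the shift has a median of +3.0 kcal/mol, eight of ten from +0.4 kcal/mol to +4.4 kcal/mol; this step, one of those counted, lies inside that span. For a further step in this class, its reaction energy at B3LYP-D3(BJ)/def2-SVP plus 3.0 kcal/mol stands for the one at ωB97M-V/def2-TZVP, usually to within 2.6 kcal/mol (how far the span above reaches from its median); the margin tells how well the one level can stand in for the other in this class, not how accurate either is. On this step: -27.6 kcal/mol plus 3.0 kcal/mol gives -24.6 kcal/mol; the value computed at ωB97M-V/def2-TZVP is -26.1 kcal/mol, 1.5 kcal/mol away, inside the margin.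

How often such an estimate holds was counted on some computed cases of the class; for further cases it may hold less often.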